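In the reactant `CCO/[C:4](=[CH:9]\COC[CH:2]=[CH2:3])[CH:8]=[CH2:6]`, C4 bears an ethoxy group and stands between two carbons: it is double-bonded to C9 and singly bonded to C8, and C8 is double-bonded to the terminal methylene carbon C6. The four carbons C9, C4, C8 and C6 thus form a conjugated chain with the ethoxy group on an inner position. C9 carries one hydrogen and a methylene group, which leads to the ether oxygen, then to a second methylene group, and then to C2, which is double-bonded to the terminal methylene carbon C3. The product is `CCO[C:4]1=[CH:8][CH2:6][CH2:3][C@H:2]2COC[C@@H:9]21`. Reading the two structures side by side, C9-C2 and C6-C3 are the two bonds that form. C4-C8 rises to a double bond, while C9-C4, C8-C6 and C2-C3 each drop to a single bond. The product holds a six-membered all-carbon ring fused to a five-membered ring that contains the oxygen, and the ethoxy group stands on the one remaining ring double bond.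

As drawn, from left to right, this step is an intramolecular Diels-Alder reaction.

The saddle point of this step and the minima on both sides were optimised at B3LYP-D3(BJ)/def2-SVP, and at the saddle point the ring fusion is trans. Every other level discussed here is a single point on those geometries. Two questions stand open. How high is the barrier at each level? And by how much does each single-point level differ from the level of the geometries?

What follows is electronic energy at B3LYP-D3(BJ)/def2-SVP in the gas phase, with each barrier counted from the reactant at its lowest located minimum, wherever nothing else is named.

The shifts come first, one level at a time. Beginning with the two single points that share one basis set, going from B3LYP-D3(BJ)/def2-SVP to B3LYP/6-31G(d)//B3LYP-D3(BJ)/def2-SVP, in electronic energy in the gas phase, raises the barrier, counted from the reactant at its lowest located minimum, by 4.7 kcal/mol. On that same basis set, going from B3LYP-D3(BJ)/def2-SVP to B3LYP-D3(BJ)/6-31G(d)//B3LYP-D3(BJ)/def2-SVP, in electronic energy in the gas phase, moves the barrier, counted from the reactant at its lowest located minimum, by 0.0 kcal/mol: the two values count as about the same. Turning to another functional on the basis set of the geometries, going from B3LYP-D3(BJ)/def2-SVP to PBE0-D3(BJ)/def2-SVP//B3LYP-D3(BJ)/def2-SVP, in electronic energy in the gas phase, lowers the barrier, counted from the reactant at its lowest located minimum, by 2.3 kcal/mol. For the last single point, with a functional and a basis set of its own, going from B3LYP-D3(BJ)/def2-SVP to ωB97M-V/def2-TZVP//B3LYP-D3(BJ)/def2-SVP, in electronic energy in the gas phase, raises the barrier, counted from the reactant at its lowest located minimum, by 5.3 kcal/mol.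

Now the barriers themselves, in the same order of levels. The starting value for this saddle point is a barrier of 22.2 kcal/mol above the reactant at its lowest located minimum, in electronic energy at B3LYP-D3(BJ)/def2-SVP in the gas phase. The opening single point gives a barrier of 26.9 kcal/mol above the reactant at its lowest located minimum, in electronic energy at B3LYP/6-31G(d)//B3LYP-D3(BJ)/def2-SVP in the gas phase. Its partner on the same basis set gives a barrier of 22.2 kcal/mol above the reactant at its lowest located minimum, in electronic energy at B3LYP-D3(BJ)/6-31G(d)//B3LYP-D3(BJ)/def2-SVP in the gas phase. The next level in the series yields a barrier of 19.9 kcal/mol above the reactant at its lowest located minimum, in electronic energy at PBE0-D3(BJ)/def2-SVP//B3LYP-D3(BJ)/def2-SVP in the gas phase. The series closes with a barrier of 27.5 kcal/mol above the reactant at its lowest located minimum, in electronic energy at ωB97M-V/def2-TZVP//B3LYP-D3(BJ)/def2-SVP in the gas phase.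

Now the reaction energies, again level by level. The optimised minima themselves give a -37.3 kcal/mol reaction energy between the reactant and the product, each at its lowest located minimum, in electronic energy at B3LYP-D3(BJ)/def2-SVP in the gas phase. The opening single point gives a -35.6 kcal/mol reaction energy between the reactant and the product, each at its lowest located minimum, in electronic energy at B3LYP/6-31G(d)//B3LYP-D3(BJ)/def2-SVP in the gas phase. Its partner on the same basis set gives a -37.0 kcal/mol reaction energy between the reactant and the product, each at its lowest located minimum, in electronic energy at B3LYP-D3(BJ)/6-31G(d)//B3LYP-D3(BJ)/def2-SVP in the gas phase. The next level in the series yields a -48.4 kcal/mol reaction energy between the reactant and the product, each at its lowest located minimum, in electronic energy at PBE0-D3(BJ)/def2-SVP//B3LYP-D3(BJ)/def2-SVP in the gas phase. The series closes with a -40.3 kcal/mol reaction energy between the reactant and the product, each at its lowest located minimum, in electronic energy at ωB97M-V/def2-TZVP//B3LYP-D3(BJ)/def2-SVP in the gas phase.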